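In `O=[N+]([O-])c1cccc([C:7]2=[CH:3][CH:5]=[CH:8]C[CH2:4]2)c1>>O=[N+]([O-])c1cccc([C:7]2=[CH:4]C[CH2:8][CH:5]=[CH:3]2)c1`, the bond to be made is H4-C8 and the bond to be broken is H4-C4. As drawn, from left to right, this step is a [1,5]-sigmatropic hydrogen shift.

The reactant is a ring of six carbon atoms with an aryl substituent on C7. The aryl ring carries a nitro group meta to its bond to C7; as drawn, that group has a formal positive charge on nitrogen and a formal negative charge on one oxygen. The six-membered ring holds a diene, with double bonds between C7 and C3 and between C5 and C8. Its two remaining positions are saturated: C4 and an unlabelled methylene carbon that links C4 to C8. C7 bears the aryl ring and no hydrogen. C4 is a methylene carbon bonded to C7, and it bears H4 and one other hydrogen. C3, C5 and C8 bear one hydrogen each. The chain C4, C7, C3, C5, C8 has five atoms, with H4 on one end in the reactant and on the other end in the product. No carbon-carbon bond forms or breaks, and the ring stays closed. C4-C7 rises to a double bond, and C3-C5 rises to a double bond. C7-C3 drops to a single bond, and C5-C8 drops to a single bond. The product has a diene running through C4, C7, C3 and C5, with the aryl-bearing C7 now in its interior; C8 has become a methylene carbon holding the former H4, and C4 bears one hydrogen.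

Geometries from B3LYP-D3(BJ)/def2-SVP; on them electronic energies in the gas phase, barriers from the reactant at its lowest located minimum. This step's barrier reads 44.3 kcal/mol at B3LYP-D3(BJ)/def2-SVP and 44.8 kcal/mol at ωB97M-V/def2-TZVP, a move by +0.5 kcal/mol. For that change the class's median is +3.3 kcal/mol over 502 steps computed alike; eight of ten lie between +0.8 kcal/mol and +4.5 kcal/mol; this step lies under the lower end of that span. In eight of ten or more of these steps the class's median, added to the barrier at B3LYP-D3(BJ)/def2-SVP, gave the barrier at ωB97M-V/def2-TZVP to within 2.5 kcal/mol: on a next step of the class computed alike allow for that much. Held against this step: the sum, 47.6 kcal/mol, lies 2.8 kcal/mol from the barrier at ωB97M-V/def2-TZVP, 44.8 kcal/mol: outside the allowance.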